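`CN(C)[C:1]([O:3][C@H:9](C=O)[CH:2]=[CH2:7])=[CH2:4]`

Six atoms carry every change in this step: C1, O3, C9, C2, C7 and C4. In the reactant `CN(C)[C:1]([O:3][C@H:9](C=O)[CH:2]=[CH2:7])=[CH2:4]` they stand in an open chain. C4 is the methylene end of a double bond to C1, and C1 also holds the dimethylamino group and O3. O3 is bonded to C9, which bears the aldehyde group and the vinyl group made of C2 and C7.

What has to happen on the way to `CN(C)[C:1](=[O:3])[CH2:4][CH2:7]/[CH:2]=[CH:9]/C=O`? C4-C7 forms and O3-C9 breaks. C1-O3 rises to a double bond, and so does C9-C2. C4-C1 drops to a single bond, and so does C2-C7. The chain ends C4 and C7 are joined, so the amide carbonyl and the aldehyde now sit at opposite ends of one carbon chain.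

What shape do the reacting atoms take at the saddle point? They form a ring of six atoms, a chair, with the aldehyde carbonyl s-trans to the forming C9-C2 double bond.

Where were the structures found, and how are the energies counted? For everything below, the level is B3LYP-D3(BJ)/def2-SVP in the gas phase and the energies are given in electronic energy, unless something else is named; a barrier is counted from the reactant at its lowest located minimum. The other levels are single points on those same optimised structures.

How does the barrier respond when the level is changed? The two levels nearest in name to the geometry's own come at the start. In the calculation, in electronic energy in the gas phase, the change from B3LYP-D3(BJ)/def2-SVP to B3LYP/6-31G(d)//B3LYP-D3(BJ)/def2-SVP moves the barrier, counted from the reactant at its lowest located minimum, by 0.7 kcal/mol, which counts as about the same. With the other basis set, in electronic energy in the gas phase, the change from B3LYP-D3(BJ)/def2-SVP to B3LYP-D3(BJ)/def2-TZVP//B3LYP-D3(BJ)/def2-SVP moves the barrier, counted from the reactant at its lowest located minimum, by 0.7 kcal/mol, which counts as about the same.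

What of the two remaining levels? In electronic energy in the gas phase, the change from B3LYP-D3(BJ)/def2-SVP to M06-2X/def2-TZVP//B3LYP-D3(BJ)/def2-SVP raises the barrier, counted from the reactant at its lowest located minimum, by 7.4 kcal/mol. In electronic energy in the gas phase, the change from B3LYP-D3(BJ)/def2-SVP to ωB97X-D/def2-TZVP//B3LYP-D3(BJ)/def2-SVP raises the barrier, counted from the reactant at its lowest located minimum, by 5.9 kcal/mol.

How high, then, is the barrier at each level? Computed throughout, on the geometries optimised at B3LYP-D3(BJ)/def2-SVP, the saddle point's and those of the minima on both sides, the barrier in electronic energy above the reactant at its lowest located minimum in the gas phase comes to 18.1 kcal/mol at B3LYP-D3(BJ)/def2-SVP, 18.8 kcal/mol at B3LYP/6-31G(d), 17.3 kcal/mol at B3LYP-D3(BJ)/def2-TZVP, 25.5 kcal/mol at M06-2X/def2-TZVP and 24.0 kcal/mol at ωB97X-D/def2-TZVP.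

What does the step yield in energy from one side to the other? The geometry's own level has a reaction energy in electronic energy between the separate, relaxed molecules of the two sides at B3LYP-D3(BJ)/def2-SVP in the gas phase that comes to -40.4 kcal/mol. Next stands a reaction energy in electronic energy between the separate, relaxed molecules of the two sides at B3LYP/6-31G(d)//B3LYP-D3(BJ)/def2-SVP in the gas phase that comes to -43.1 kcal/mol. Then comes a reaction energy in electronic energy between the separate, relaxed molecules of the two sides at B3LYP-D3(BJ)/def2-TZVP//B3LYP-D3(BJ)/def2-SVP in the gas phase that comes to -39.9 kcal/mol. The fourth level yields a reaction energy in electronic energy between the separate, relaxed molecules of the two sides at M06-2X/def2-TZVP//B3LYP-D3(BJ)/def2-SVP in the gas phase that comes to -36.5 kcal/mol. The series closes with a reaction energy in electronic energy between the separate, relaxed molecules of the two sides at ωB97X-D/def2-TZVP//B3LYP-D3(BJ)/def2-SVP in the gas phase that comes to -41.0 kcal/mol.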